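In `C1CC1[N+:8](=[CH2:3])[CH-:6]/[CH:10]=[CH:5]\[CH3:4]>>C1CC1[N:8]([CH3:3])/[CH:6]=[CH:10]\[CH:5]=[CH2:4]` the bond to make is H4-C3, a new bond. The bond to give up is H4-C4, which breaks. The step drawn here, read from left to right, is a [1,6] shift of hydrogen from a methyl group, cis to the dipole on the far carbon of the vinyl group, to the methylene end of a vinyl azomethine ylide, giving an N-methyl-1-aminodiene.

Read the drawing atom by atom. C4 is the methyl carbon at the end of the carbon chain, and C3 is the methylene carbon on N8. The path between them runs through C5, C10, C6 and N8, so H4 has to get from one end of that path to the other. The skeleton has to reorganise as well: C4-C5 rises to a double bond, C5-C10 drops to a single bond, C10-C6 rises to a double bond, and N8-C3 drops to a single bond. The reactant carries a formal plus charge on N8 and a formal minus charge on C6. The product carries neither, and C3 has become a methyl group on N8. The three-membered ring on N8 is drawn alike on both sides.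

The saddle point for this move and the minima on both sides were optimised at B3LYP-D3(BJ)/def2-SVP in the gas phase; every other level here is a single point on those structures. Two questions are open. How high is the barrier for H4 to pass from C4 to C3? And how far does that number differ from level to level? Energies are given in electronic energy at B3LYP-D3(BJ)/def2-SVP in the gas phase and a barrier is counted from the reactant at its lowest located minimum, unless something else is named.

Take the shifts ahead of the barriers, beginning with a change of basis set: in electronic energy in the gas phase, the change from B3LYP-D3(BJ)/def2-SVP to B3LYP-D3(BJ)/6-31G(d)//B3LYP-D3(BJ)/def2-SVP moves the barrier, counted from the reactant at its lowest located minimum, by 0.1 kcal/mol: the two values count as about the same. Now a second change of basis set: in electronic energy in the gas phase, the change from B3LYP-D3(BJ)/def2-SVP to B3LYP-D3(BJ)/def2-TZVP//B3LYP-D3(BJ)/def2-SVP raises the barrier, counted from the reactant at its lowest located minimum, by 2.3 kcal/mol. Next, method and basis set change in one move: in electronic energy in the gas phase, the change from B3LYP-D3(BJ)/def2-SVP to M06-2X/6-31G(d)//B3LYP-D3(BJ)/def2-SVP moves the barrier, counted from the reactant at its lowest located minimum, by 0.2 kcal/mol: the two values count as about the same. Method and basis set both change again in the next case: in electronic energy in the gas phase, the change from B3LYP-D3(BJ)/def2-SVP to PBE0-D3(BJ)/def2-TZVP//B3LYP-D3(BJ)/def2-SVP moves the barrier, counted from the reactant at its lowest located minimum, by 0.3 kcal/mol: the two values count as about the same. The last case keeps the basis set of the geometry's own level and changes the method: in electronic energy in the gas phase, the change from B3LYP-D3(BJ)/def2-SVP to ωB97X-D/def2-SVP//B3LYP-D3(BJ)/def2-SVP moves the barrier, counted from the reactant at its lowest located minimum, by 0.7 kcal/mol: the two values count as about the same.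

Now the barriers themselves, in the same order of levels, with the geometry's own level at the head. Keeping the structures of the saddle point and of the minima on both sides as B3LYP-D3(BJ)/def2-SVP gave them, the barrier in electronic energy above the reactant at its lowest located minimum in the gas phase is 5.6 kcal/mol at B3LYP-D3(BJ)/def2-SVP, 5.7 kcal/mol at B3LYP-D3(BJ)/6-31G(d), 7.9 kcal/mol at B3LYP-D3(BJ)/def2-TZVP, 5.8 kcal/mol at M06-2X/6-31G(d), 5.9 kcal/mol at PBE0-D3(BJ)/def2-TZVP and 4.9 kcal/mol at ωB97X-D/def2-SVP.

Now the reaction energies: how do the two ends of the step stand to each other? At the head of the line stands a -24.0 kcal/mol reaction energy in electronic energy between the reactant and the product, each at its lowest located minimum at B3LYP-D3(BJ)/def2-SVP in the gas phase. The two changes of basis set bring a -25.2 kcal/mol reaction energy in electronic energy between the reactant and the product, each at its lowest located minimum at B3LYP-D3(BJ)/6-31G(d)//B3LYP-D3(BJ)/def2-SVP in the gas phase and a -23.5 kcal/mol reaction energy in electronic energy between the reactant and the product, each at its lowest located minimum at B3LYP-D3(BJ)/def2-TZVP//B3LYP-D3(BJ)/def2-SVP in the gas phase. With the change of method the calculation has a -28.0 kcal/mol reaction energy in electronic energy between the reactant and the product, each at its lowest located minimum at M06-2X/6-31G(d)//B3LYP-D3(BJ)/def2-SVP in the gas phase, and beside it stands a -23.6 kcal/mol reaction energy in electronic energy between the reactant and the product, each at its lowest located minimum at PBE0-D3(BJ)/def2-TZVP//B3LYP-D3(BJ)/def2-SVP in the gas phase. The last case comes out as a -27.4 kcal/mol reaction energy in electronic energy between the reactant and the product, each at its lowest located minimum at ωB97X-D/def2-SVP//B3LYP-D3(BJ)/def2-SVP in the gas phase.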